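`CCC(=O)[N-:5][N+:6](C)=[CH2:7].FC[C:9]#[CH:8]`

The two bonds you have to make are C7-C9 and N5-C8, and you read them off this reaction: `CCC(=O)[N-:5][N+:6](C)=[CH2:7].FC[C:9]#[CH:8]>>CCC(=O)[N:5]1[N:6](C)[CH2:7][C:9](CF)=[CH:8]1`. The step drawn here, read from left to right, is a 1,3-dipolar cycloaddition of an azomethine imine to an alkyne. What are the two molecules? One holds a chain of three atoms, N5, N6 and C7. N5 carries the negative charge and the propanoyl group. N6 carries the positive charge and a methyl group, and it is double-bonded to C7, a methylene end. The other molecule is a terminal alkyne: C8 bears its hydrogen, and C9 bears the fluoromethyl group. Which end meets which? The methylene carbon C7 bonds to the substituted alkyne carbon C9, and N5 bonds to the terminal carbon C8. What becomes of the multiple bonds? C7-N6 drops to a single bond, and C9-C8 drops from a triple to a double bond. What is new in the product? It has a five-membered ring of N5, N6, C7, C9 and C8, and both nitrogens are now uncharged. C7 now links N6 to C9, and C8 links N5 to C9. In the steps of this class two molecules meet at the saddle point; either barrier is a height above the separated molecules; energies, harmonic frequencies and geometries are from B3LYP-D3(BJ)/def2-SVP, gas phase. At absolute zero the vibrations still hold energy, the zero-point energy; its change up to the saddle point corrects the electronic barrier. The correction of +1.2 kcal/mol carries this step's electronic barrier, 4.6 kcal/mol, to the barrier with zero-point energy, 5.8 kcal/mol. With 392 of the class's steps counted the median correction is +1.0 kcal/mol; four in five range from +0.7 kcal/mol to +1.4 kcal/mol; the step told here lies inside that range. With 1.0 kcal/mol added, the electronic barrier met the barrier with zero-point energy within 0.4 kcal/mol in at least four of five counted steps; the same serves for a further step of the class. For this step the sum is 5.6 kcal/mol, the computed barrier 5.8 kcal/mol: a gap of 0.2 kcal/mol, inside the margin.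

How often such an estimate holds was counted on some computed cases of the class; for further cases it may hold less often.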